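In `CC(C)(C)[C@H:2]([CH3:3])[N+:4](C)(C)[O-:5]>>CC(C)(C)[CH:2]=[CH2:3].C[N:4](C)[OH:5]`, H3-O5 has to be made, and H3-C3 and C2-N4 have to be broken. As drawn, from left to right, this step is a Cope elimination. The reactant `[CH3:3][C@@H:2](C(C)(C)C)[N+:4](C)(C)[O-:5]` is one neutral molecule, an amine oxide with two formal charges inside it. N4 carries the formal plus charge and is bonded to two methyl groups, to O5 and to C2. O5 carries the formal minus charge and has N4 as its only neighbour. C2 is a stereocentre, and it bears one hydrogen, a tert-butyl group, the methyl carbon C3 and N4. H3 is one of the three hydrogens on C3. The hydrogen that leaves sits on the carbon next to C2, and the oxygen that takes it sits on the nitrogen attached to C2. One molecule gives two. In the alkene `[CH2:3]=[CH:2]C(C)(C)C`, C3-C2 rises to a double bond, which leaves C3 as a methylene end and C2 with its hydrogen and the tert-butyl group. In the uncharged hydroxylamine `C[N:4](C)[OH:5]`, O5 bears the former H3 and N4 has lost C2. Electronic energies in the gas phase, barriers from the reactant at its lowest located minimum; both levels on geometries from B3LYP-D3(BJ)/def2-SVP. Between M06-2X/def2-TZVP and ωB97M-V/def2-TZVP this step's barrier moves by -1.4 kcal/mol: from 27.2 kcal/mol to 25.8 kcal/mol. In its class 81 steps are computed alike, median move -0.7 kcal/mol; eight of ten of those steps lie between -1.0 kcal/mol and 0.0 kcal/mol: this step lies under the lower end of that span. For a next step of this class computed alike, add the class's median to its barrier at M06-2X/def2-TZVP and allow 0.7 kcal/mol either way for the barrier at ωB97M-V/def2-TZVP: eight of ten or more of the steps counted came within the allowance. The bare distance between this step's two barriers is 1.4 kcal/mol; the sum with the median, 26.5 kcal/mol, is 0.7 kcal/mol off, within the allowance; that allowance is the span's longer side from the median: a step can lie beyond the end nearer the median and within the allowance. This step is one of the 81 steps counted.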